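`C/[C:7](=[CH:3]/[C:1](c1cccc([N+](=O)[O-])c1)=[O:6])[O:4][SiH3:5]`

Let us put two bonds on the board, O4-Si5 and O6-Si5, and beside them the step as drawn: `C/[C:7](=[CH:3]/[C:1](c1cccc([N+](=O)[O-])c1)=[O:6])[O:4][SiH3:5]>>C[C:7](/[CH:3]=[C:1](/c1cccc([N+](=O)[O-])c1)[O:6][SiH3:5])=[O:4]`. O4-Si5 breaks and O6-Si5 forms. The silyl group starts on O4 and ends on O6, and the two oxygens are joined through the chain of C7, C3 and C1. Along that chain the drawn bonds change as well. C7-O4 rises to a double bond and C1-C3 rises to a double bond. O6-C1 drops to a single bond and C3-C7 drops to a single bond. The methyl group stays on C7, and the ring with its nitro group stays on C1.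

As drawn, from left to right, this step is a 1,5-shift of a silyl group between the two oxygens of a silyl enol ether of a 1,3-dicarbonyl compound.

Now the questions for the board. How high is the saddle point between these two structures? From which point do we start counting? What happens to the number when the geometries stay and the method changes? And where does the path come out at its other end?

Before any number, we fix our terms: unless something else is named, an energy here is an electronic energy at ωB97M-V/def2-TZVP on geometries from B3LYP-D3(BJ)/def2-SVP in the gas phase, and a barrier is counted from the reactant at its lowest located minimum. The silyl group passes from O4 to O6 over a barrier in electronic energy above the reactant at its lowest located minimum at ωB97M-V/def2-TZVP//B3LYP-D3(BJ)/def2-SVP in the gas phase that comes to 4.0 kcal/mol.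

Next we look at the starting point of the count. The path has a minimum of its own at the reactant end, and from there the calculation has a barrier in electronic energy above the minimum at the reactant end of the path at ωB97M-V/def2-TZVP//B3LYP-D3(BJ)/def2-SVP in the gas phase that comes to 4.0 kcal/mol.

Now we keep the structures and change the method. On the geometries optimised at B3LYP-D3(BJ)/def2-SVP, the saddle point's and those of the minima on both sides, the barrier in electronic energy above the reactant at its lowest located minimum in the gas phase comes to 4.5 kcal/mol at B3LYP-D3(BJ)/def2-SVP, 5.4 kcal/mol at ωB97X-D/6-311+G(d,p), 4.7 kcal/mol at ωB97X-D/def2-TZVP and 4.0 kcal/mol at ωB97M-V/def2-TZVP.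

Two shifts go on the board beside that row. Going from B3LYP-D3(BJ)/def2-SVP to ωB97X-D/6-311+G(d,p)//B3LYP-D3(BJ)/def2-SVP, in electronic energy in the gas phase, moves the barrier, counted from the reactant at its lowest located minimum, by 0.9 kcal/mol, which counts as about the same. Going from B3LYP-D3(BJ)/def2-SVP to ωB97X-D/def2-TZVP//B3LYP-D3(BJ)/def2-SVP, in electronic energy in the gas phase, moves the barrier, counted from the reactant at its lowest located minimum, by 0.2 kcal/mol, which counts as about the same.

That leaves the other end of the path. The step carries a 0.8 kcal/mol reaction energy in electronic energy between the minima at the two ends of the path at B3LYP-D3(BJ)/def2-SVP in the gas phase. It also carries a 0.7 kcal/mol reaction energy in electronic energy between the minima at the two ends of the path at ωB97M-V/def2-TZVP//B3LYP-D3(BJ)/def2-SVP in the gas phase.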